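Start at the reactant end of the path, with the two molecules as drawn: `C1C[C:6](=[O+:9][O-:7])C1.CCCC[OH:1]>>CCCC[O:1][C:6]1([O:9][OH:7])CCC1`. The step drawn here, read from left to right, is an addition of the O-H bond of a single water or alcohol molecule across a carbonyl oxide, computed in the gas phase.

Read the left-hand side the way you would read any drawing. The first molecule is a four-membered carbon ring. One ring atom, C6, carries a double bond to O9, which bears a positive charge, and O9 carries O7, which bears a negative charge. The second molecule is butanol: a straight four-carbon chain ending in O1, with H1 on that oxygen. On the right-hand side the ring is still there, and C6 now holds two oxygens: O1 with its butyl chain, and O9, which leads on to O7, and O7 carries the former H1. So two bonds form, C6-O1 and O7-H1, one breaks, O1-H1, and C6-O9 drops to a single bond. In the same step H1 passes from O1 to O7, and C6 takes on O1.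

What the drawing leaves open is the path between the two sides. For the numbers ahead, unless the sentence names something else, read every energy as electronic energy at B3LYP-D3(BJ)/def2-SVP in the gas phase and every barrier as measured from the complex of the two partners. For the bonds, bond orders are Wiberg bond orders in the IAO basis.

O1-H1 is the bond that has to break. Look there and at C6-O1 and O7-H1: once 25% of the stretch of the path in which the bonds change lies behind, the electronic energy at B3LYP-D3(BJ)/def2-SVP in the gas phase has come to 5.1 kcal/mol above the complex of the two partners; C6-O1 measures 2.08 Å (bond order 0.25), O7-H1 measures 1.53 Å (0.23), O1-H1 measures 1.05 Å (0.65).

Where along this stretch does the transition state lie? The transition state lies at 32% of the stretch of the path in which the bonds change. How high does the path stand there? The calculation gives a 5.4 kcal/mol barrier at B3LYP-D3(BJ)/def2-SVP in the gas phase, in electronic energy, above the complex of the two partners. Next to it stands a 5.3 kcal/mol barrier at ωB97M-V/def2-TZVP//B3LYP-D3(BJ)/def2-SVP in the gas phase, in electronic energy, above the complex of the two partners.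

How far have the forming and breaking bonds come at that point? Early or late is judged here by the bond orders: on average the three forming and breaking bonds have come 25% of their way at the transition state (early under 40%, late over 60%), which makes it early; the place on the way, in per cent of the stretch, is a second measure. And how do the two bonds at H1 compare there? O7-H1 and O1-H1 are about equally far along at the transition state.

Over the whole stretch, do O7-H1 and O1-H1 change together or one after the other? Along the path O7-H1 and O1-H1 change together. Where does each of the three bonds reach the middle of its change? C6-O1 reaches half of its change at 43% of the stretch of the path in which the bonds change; O7-H1 reaches half of its change at 41% of that stretch; O1-H1 reaches half of its change at 42% of that stretch. The path runs in one stage.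

Look once more at C6-O1, O7-H1 and O1-H1: once 98% of the stretch of the path in which the bonds change lies behind, the electronic energy at B3LYP-D3(BJ)/def2-SVP in the gas phase has come to 28.2 kcal/mol below the complex of the two partners; C6-O1 measures 1.43 Å (bond order 0.93), O7-H1 measures 0.98 Å (0.80), O1-H1 measures 1.86 Å (0.07).

The path goes on beyond the point at 98% of that stretch: the energy there is still 5.2 kcal/mol above the minimum at the product end of the path. The step as drawn comes out with a reaction energy of -33.4 kcal/mol at B3LYP-D3(BJ)/def2-SVP in the gas phase, in electronic energy, between the minima at the two ends of the path.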